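Which bonds have to be made and broken in `COC(=O)[C:6]#[N+:3][N-:7]C.CCO[C:2]#[CH:1]>>CCO[c:2]1[c:6](C(=O)OC)[n:3][n:7](C)[cH:1]1`? C6-C2 and N7-C1 are the two new bonds. Nothing has to break: each atom keeps the neighbours it has. C6 carries the ester group and N7 the methyl group, while C2 carries the ethoxy group and C1 its hydrogen. C6-N3 and C2-C1 are both drawn as triple bonds on the left, and on the right both stand in the ring. The product `CCO[c:2]1[cH:1][n:7](C)[n:3][c:6]1C(=O)OC` is a five-membered ring of C2, C6, N3, N7 and C1.

The step drawn here, read from left to right, is a 1,3-dipolar cycloaddition of a nitrile imine to an alkyne.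

Where does the path cross its saddle point, and at which level was that structure found? The saddle point and the minima on both sides were optimised at B3LYP-D3(BJ)/def2-SVP, and at the saddle point the reacting atoms form a ring of five atoms. Each further level here is a single point on those geometries.

How high is the barrier at the level of the geometry itself, and how much energy separates the two sides? Here the level is B3LYP-D3(BJ)/def2-SVP in the gas phase, energies are told in electronic energy and a barrier is measured from the separated molecules, save where something else is named. The calculation gives a 5.9 kcal/mol barrier above the separated molecules, in electronic energy at B3LYP-D3(BJ)/def2-SVP in the gas phase. For the step as a whole, the figure is a reaction energy of -115.4 kcal/mol between the separate, relaxed molecules of the two sides, in electronic energy at B3LYP-D3(BJ)/def2-SVP in the gas phase.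

What does B3LYP/def2-SVP give for the same step? Its barrier stands as a 12.2 kcal/mol barrier above the separated molecules, in electronic energy at B3LYP/def2-SVP//B3LYP-D3(BJ)/def2-SVP in the gas phase. Between the two sides it finds a reaction energy of -109.4 kcal/mol between the separate, relaxed molecules of the two sides, in electronic energy at B3LYP/def2-SVP//B3LYP-D3(BJ)/def2-SVP in the gas phase. From B3LYP-D3(BJ)/def2-SVP to B3LYP/def2-SVP//B3LYP-D3(BJ)/def2-SVP the barrier, counted from the separated molecules, rises by 6.3 kcal/mol; both barriers are in electronic energy in the gas phase.

Now another functional, in the same basis set: what comes out of PBE0-D3(BJ)/def2-SVP? This single point yields a 5.8 kcal/mol barrier above the separated molecules, in electronic energy at PBE0-D3(BJ)/def2-SVP//B3LYP-D3(BJ)/def2-SVP in the gas phase. The two sides are then separated by a reaction energy of -126.2 kcal/mol between the separate, relaxed molecules of the two sides, in electronic energy at PBE0-D3(BJ)/def2-SVP//B3LYP-D3(BJ)/def2-SVP in the gas phase. From B3LYP-D3(BJ)/def2-SVP to PBE0-D3(BJ)/def2-SVP//B3LYP-D3(BJ)/def2-SVP the barrier, counted from the separated molecules, moves by 0.1 kcal/mol: the two values count as about the same; both barriers are in electronic energy in the gas phase.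

And with that functional in the other basis set, PBE0-D3(BJ)/def2-TZVP? Here the saddle point stands at an 8.4 kcal/mol barrier above the separated molecules, in electronic energy at PBE0-D3(BJ)/def2-TZVP//B3LYP-D3(BJ)/def2-SVP in the gas phase. The whole step comes to a reaction energy of -118.7 kcal/mol between the separate, relaxed molecules of the two sides, in electronic energy at PBE0-D3(BJ)/def2-TZVP//B3LYP-D3(BJ)/def2-SVP in the gas phase. From B3LYP-D3(BJ)/def2-SVP to PBE0-D3(BJ)/def2-TZVP//B3LYP-D3(BJ)/def2-SVP the barrier, counted from the separated molecules, rises by 2.5 kcal/mol; both barriers are in electronic energy in the gas phase.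

One level remains, ωB97M-V/def2-TZVP: what does it make of this saddle point? Its answer is a 10.0 kcal/mol barrier above the separated molecules, in electronic energy at ωB97M-V/def2-TZVP//B3LYP-D3(BJ)/def2-SVP in the gas phase. For the two ends of the step it has a reaction energy of -117.4 kcal/mol between the separate, relaxed molecules of the two sides, in electronic energy at ωB97M-V/def2-TZVP//B3LYP-D3(BJ)/def2-SVP in the gas phase. From B3LYP-D3(BJ)/def2-SVP to ωB97M-V/def2-TZVP//B3LYP-D3(BJ)/def2-SVP the barrier, counted from the separated molecules, rises by 4.1 kcal/mol; both barriers are in electronic energy in the gas phase.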